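A: Begin with what the forecaster could see. It had the two drawn structures, `C/[C:1](N)=[CH:3]/C[CH:4]=O` and `C[CH:1](N)[CH:3]1C[C:4]1=O`, the list of bonds that change, and the name of the method. It had no energy, no distance and no bond order from any calculation.

B: What do the drawings alone say?

A: C1 carries a methyl group and the amino group and is doubly bonded to C3. One methylene group separates C3 from the aldehyde carbon C4, which bears H4. In the product C3, that methylene carbon and C4 make a three-membered ring with the carbonyl group still on C4. The former H4 now stands on C1.

B: Then name the bonds.

A: C4-C3 forms, C1-H4 forms, C4-H4 breaks. C1-C3 drops to a single bond. The reacting atoms C1, C3, C4 and H4 form a ring of four atoms at the transition state.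

B: How did the forecaster get from there to a barrier?

A: The forecaster reasoned that a hydrogen crossing such a tight four-centre array would have poor orbital overlap. It reasoned that this should make the climb costly. The forecaster thought the amino group would help by supporting positive character at C1, and that the carbonyl oxygen could take up electrons released from the breaking bond to hydrogen. The forecaster concluded that these two helpers should keep the barrier from going higher still.

B: And the look of the transition state?

A: The forecaster judged that closing a small ring around a carbonyl carbon should cost energy overall. From that it expected a transition state close to the product in character, a late one. The ring-closing bond was expected to be partly made yet still long, and the bond from C4 to the hydrogen was expected to be clearly stretched.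

B: Good. Now the optimised saddle point. Is it a proper one, and what moves in it?

A: The structure has a single imaginary frequency of 1058i cm-1. Within that mode, of the stretching of the three forming and breaking bonds in the imaginary mode, C1-H4 makes up 63%, and of the stretching of the three forming and breaking bonds in the imaginary mode, C4-C3 makes up 1%.

B: The ring closure itself, then. How long is it at the saddle point?

A: The geometry shows a C4-C3 distance of 1.57 Å at the transition state, to be read against a C4-C3 distance of 1.47 Å at the product end of the path. On this distance, the blind forecast of 2.00 Å for C4-C3 at the transition state is 0.43 Å longer than the calculated value.

B: And the bond that gives up the hydrogen?

A: It begins with a C4-H4 distance of 1.13 Å at the reactant end of the path and reaches a C4-H4 distance of 1.33 Å at the transition state. The forecast of 1.45 Å for C4-H4 is 0.12 Å longer than the calculated value and counts as a hit.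

B: Where is the hydrogen relative to its new partner?

A: The saddle point has a C1-H4 distance of 1.56 Å; the finished bond shows a C1-H4 distance of 1.11 Å at the product end of the path.

B: Lengths are one gauge. What do the bond orders say, and how are they defined?

A: A word on terms: by bond order is meant the Wiberg bond order in the IAO basis, by charge the IAO charge, at B3LYP-D3(BJ)/def2-SVP. By that gauge C4-C3 has made 79% of its change in bond order at the transition state, while C4-H4 has made 44% of its change in bond order. For the third bond, C1-H4 has made 36% of its change in bond order.

B: Does the sequence along the path go the same way?

A: Along the path C4-C3 changes before C1-H4, and along the path C4-H4 lags behind C4-C3. Still, the path has a single stage.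

B: And the former double bond?

A: The calculation finds C1-C3 with a bond order of 1.03 at the transition state.

B: Put the three forming and breaking bonds on one scale.

A: On average the three forming and breaking bonds stand at 53% of their change in bond order. Regarding the place of the saddle point on the path, the blind forecast that the transition state would be late does not hold: the transition state is central.

B: Do the charges move along the way?

A: At the amino-bearing carbon there is C1 with a charge of 0.13 e at the reactant end of the path and then C1 with a charge of 0.19 e at the transition state. The migrating atom is H4 with a charge of 0.07 e at the reactant end of the path and H4 with a charge of 0.03 e at the transition state.

B: Now the energies. State the convention once.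

A: For the energies, what follows is electronic energy at ωB97M-V/def2-TZVP on geometries from B3LYP-D3(BJ)/def2-SVP in the gas phase wherever nothing else is named, with each barrier counted from the minimum at the reactant end of the path. The cyclopropanone end of the path comes with a reaction energy in electronic energy between the minima at the two ends of the path at ωB97M-V/def2-TZVP//B3LYP-D3(BJ)/def2-SVP in the gas phase that comes to 22.5 kcal/mol.

B: How high is the climb?

A: The four-membered saddle point stands for a barrier in electronic energy above the minimum at the reactant end of the path at ωB97M-V/def2-TZVP//B3LYP-D3(BJ)/def2-SVP in the gas phase that comes to 71.5 kcal/mol. Set beside that number, the blind forecast of 46.0 kcal/mol for the barrier in electronic energy above the minimum at the reactant end of the path at ωB97M-V/def2-TZVP//B3LYP-D3(BJ)/def2-SVP in the gas phase lies 25.5 kcal/mol under the calculated value.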